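Exam question: for the step `CC(C)([N+](=O)[O-])[C:8]#[CH:1].C[B:9](C)[Cl:4]>>CC(C)([N+](=O)[O-])/[C:8](=[CH:1]/[B:9](C)C)[Cl:4]`, which bonds change, how far has each come at the transition state, and how high is the barrier?

C1-B9 and C8-Cl4 have to form, and B9-Cl4 has to break. C1-C8 is drawn triple on the left and double on the right. As drawn, from left to right, this step is a haloboration of an alkyne, boron and the halogen adding to one side over four centres. Partner A is `[CH:1]#[C:8]C(C)(C)[N+](=O)[O-]`, which bears C1 and C8, and partner B is `C[B:9](C)[Cl:4]`, which bears Cl4 and B9. C1 carries the hydrogen of the alkyne end. C8 is joined to a carbon that holds two methyl groups and the nitro group. B9 holds two methyl groups beside Cl4. Chlorine passes from boron to C8 and boron takes up C1, so C1, C8, Cl4 and B9 are the reacting centres.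

Four things are open. Does the path pass through an intermediate? Which of the two new bonds has come further at the transition state? Which partner gives electrons to the other? What does it cost to bend each partner into shape?

The path runs in one stage. At the saddle point the optimised structure has lengths of 1.72 Å for C1-B9 and 2.51 Å for C8-Cl4 and 2.01 Å for B9-Cl4 at the transition state. The reactant side shows B9-Cl4 at 1.80 Å at the reactant end of the path. The two new bonds end as C1-B9 at 1.57 Å at the product end of the path and C8-Cl4 at 1.77 Å.

For how far each bond has come, the bond orders are of Wiberg's kind, in the IAO basis and the charges are IAO charges, at B3LYP-D3(BJ)/def2-SVP. C1-B9 stands at 63% of its change in bond order at the transition state and C8-Cl4 stands at 19% of its change in bond order. B9-Cl4 stands at 38% of its change in bond order. Along the path C8-Cl4 lags behind C1-B9. Where does that put the saddle point between reactants and product? On average the three forming and breaking bonds stand at 40% of their change in bond order at the transition state, and the transition state is early.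

Now the electrons. On the flow of charge, partner A has given up 0.29 e of charge at the transition state and partner B has taken up 0.29 e of charge at the transition state. The atom that receives chlorine shows a charge of -0.03 e on C8 at the reactant end of the path and then a charge of 0.18 e on C8 at the transition state. Chlorine itself shows a charge of -0.12 e on Cl4 at the reactant end of the path and then a charge of -0.26 e on Cl4 at the transition state.

With the shapes of the partners in hand, energies enter, and unless something else is named, an energy here is an electronic energy at PBE0-D3(BJ)/def2-TZVP on geometries from B3LYP-D3(BJ)/def2-SVP in the gas phase and a barrier is counted from the separated molecules. Bending the two partners into their saddle-point shapes comes at a price: the electronic distortion energy of partner A at B3LYP-D3(BJ)/def2-SVP in the gas phase, 15.7 kcal/mol, is smaller than that of partner B, 25.2 kcal/mol. Against this stands an electronic interaction energy of -28.6 kcal/mol between the two distorted partners at the transition state at B3LYP-D3(BJ)/def2-SVP in the gas phase.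

How high is the step, and where does it end? The step has a 13.1 kcal/mol barrier above the separated molecules, in electronic energy at PBE0-D3(BJ)/def2-TZVP//B3LYP-D3(BJ)/def2-SVP in the gas phase. It ends with a reaction energy that comes to -17.8 kcal/mol between the separate, relaxed molecules of the two sides, in electronic energy at PBE0-D3(BJ)/def2-TZVP//B3LYP-D3(BJ)/def2-SVP in the gas phase.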